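How high is the barrier for `Br[C:9](=[CH2:1])[CH:7]=[O:3].C[C:6](c1ccc(F)cc1)=[CH2:4]>>C[C@@:6]1(c2ccc(F)cc2)[CH2:1][C:9](Br)=[CH:7][O:3][CH2:4]1`, and what does its transition state look like?

The forecaster reasoned that the polarity of the two molecules should decide how unevenly the new bonds form. Let us set out the structures before following that thought. As drawn, from left to right, this step is a hetero-Diels-Alder reaction of a heterodiene with an alkene. Partner A is `[CH2:1]=[C:9](Br)[CH:7]=[O:3]`, which bears C1, O3, C7 and C9, and partner B is `[CH2:4]=[C:6](C)c1ccc(F)cc1`, which bears C4 and C6.

Read the drawing atom by atom. C9 carries the bromine and is double-bonded to the methylene carbon C1. C9 is also joined to C7, the aldehyde carbon, whose oxygen is O3. In partner B, C4 is the methylene end of the double bond, and C6 at the other end carries a methyl group and the fluorophenyl ring. Two bonds form, C1-C6 and O3-C4. C9-C7 rises to a double bond, while C1-C9, C7-O3 and C6-C4 each drop to a single bond. The product holds a ring of six atoms, with the bromine on C9 and with C6 now a quaternary carbon.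

Now follow the forecaster from these structures. The forecaster expected partner A to be poor in electrons and partner B to be rich in them. The forecaster reasoned that C6 would carry the developing positive charge, since the aryl ring and the methyl group should stabilise it. O3 should then bond to the nucleophilic end C4, and that bond was expected to be the shorter one at the transition state. The forecaster reasoned that C1-C6 would lag, since it would have to build a quaternary centre next to the aryl ring; it expected this bond to be long. The forecaster judged that partner B would polarize strongly and that the bromine would lower the empty orbital of partner A. It concluded that these two features should hold the barrier down, and it expected an early transition state with strongly unequal bonds.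

Now to the calculation, starting with the height of the climb. Unless something else is named, an energy here is an electronic energy at ωB97M-V/def2-TZVP on geometries from B3LYP-D3(BJ)/def2-SVP in the gas phase and a barrier is counted from the separated molecules. One set of structures, the saddle point and the minima on both sides as optimised at B3LYP-D3(BJ)/def2-SVP, gives a barrier in electronic energy above the separated molecules in the gas phase of 19.5 kcal/mol at B3LYP-D3(BJ)/def2-SVP, 18.7 kcal/mol at B3LYP-D3(BJ)/6-31G(d), 21.1 kcal/mol at PBE0-D3(BJ)/def2-TZVP, 27.7 kcal/mol at ωB97X-D/def2-TZVP and 26.5 kcal/mol at ωB97M-V/def2-TZVP. The blind forecast of 22.0 kcal/mol for the barrier in electronic energy above the separated molecules at ωB97M-V/def2-TZVP//B3LYP-D3(BJ)/def2-SVP in the gas phase was 4.5 kcal/mol too low.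

You may ask next what the climb pays for. The 18.4 kcal/mol of electronic energy to distort partner A, the 14.2 kcal/mol of electronic energy to distort partner B and the electronic interaction energy of -13.1 kcal/mol between them add up to the barrier of 19.5 kcal/mol in electronic energy above the separated molecules at B3LYP-D3(BJ)/def2-SVP in the gas phase. The electronic distortion energy of partner B at B3LYP-D3(BJ)/def2-SVP in the gas phase, 14.2 kcal/mol, is smaller than that of partner A, 18.4 kcal/mol. The orbitals of the separate molecules offer two possible pairings to compare. The gap from the HOMO of partner B to the LUMO of partner A at B3LYP-D3(BJ)/def2-SVP, 3.8 eV, is smaller than the gap from the HOMO of partner A to the LUMO of partner B at B3LYP-D3(BJ)/def2-SVP, 6.5 eV.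

What about a surrounding medium? Going from the gas phase to the SMD (solvation model based on density) continuum model of toluene at B3LYP-D3(BJ)/def2-SVP, in electronic energy, raises the barrier, counted from the separated molecules, by 1.4 kcal/mol, and going from the gas phase to the SMD (solvation model based on density) continuum model of acetonitrile at B3LYP-D3(BJ)/def2-SVP, in electronic energy, raises the barrier, counted from the separated molecules, by 2.2 kcal/mol. For the whole step, the calculation arrives at a reaction energy of -28.9 kcal/mol at ωB97M-V/def2-TZVP//B3LYP-D3(BJ)/def2-SVP in the gas phase, in electronic energy, between the separate, relaxed molecules of the two sides.

Let us go back to the top of the climb and look at the geometry. The saddle point on this path has a single imaginary frequency of 517i cm-1. The path runs in one stage. The optimised structure has C1-C6 at 2.11 Å at the transition state. The forecast of 2.70 Å for C1-C6 was 0.59 Å too long. At the oxygen end, the same structure has O3-C4 at 2.01 Å. The forecast of 2.02 Å for O3-C4 was 0.01 Å too long, which counts as a hit. For scale, the finished ring has C1-C6 at 1.55 Å at the product end of the path and O3-C4 at 1.42 Å.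

Lengths are one measure, and bond orders are another. For the rest of this answer, bond orders are Wiberg bond orders in the IAO basis, at B3LYP-D3(BJ)/def2-SVP. Along the old framework, the saddle point has C9-C7 with a bond order of 1.36 at the transition state and C1-C9 with a bond order of 1.40. Next come C7-O3 with a bond order of 1.47 and C6-C4 with a bond order of 1.37. Turning to the new contacts, the bond order of C1-C6 at the transition state, 0.43, and that of O3-C4, 0.39, are about the same. C1-C6 has made 45% of its change in bond order at the transition state, and O3-C4 has made 41% of its change in bond order. The two forming bonds have made 43% of their change in bond order on average. The blind forecast that the transition state would be early does not hold: this is a central transition state.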